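What does this step do to its bonds, and what barrier belongs to it?

Start with the groups on the reacting atoms in the reaction as drawn: `NN[C:9](=O)[C:8](=[CH2:6])[NH2:7]>>NN[C:9](=O)[CH2:6][C-:8]=[NH2+:7]`. The steps of its class are taken from two public data sets and computed anew: those in which the same pattern of bonds between the same elements forms, breaks and changes in order.

The reactant `[CH2:6]=[C:8]([NH2:7])[C:9](=O)NN` has a chain of three carbons. The middle one, C8, bears an amino group through N7 and a double bond to the methylene end, C6, and it carries no hydrogen. The third carbon of the chain, C9, is a carbonyl carbon. Besides its doubly bonded oxygen, C9 bears a hydrazide nitrogen, and that nitrogen is joined to a terminal amino nitrogen. This whole hydrazide group is attached to C8 through C9. C6 has two hydrogens and no other substituent, and N7 has two hydrogens.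

Now read across the arrow to the product `NN[C:9](=O)[CH2:6][C-:8]=[NH2+:7]`. The hydrazide group has changed its carbon neighbour: C9-C8 breaks, and the new bond C9-C6 forms. C8-C6 drops to a single bond, and C8-N7 rises to a double bond. C6 is now a methylene group standing between C9 and C8. C8 now bears a formal negative charge, and N7, still with its two hydrogens, bears a formal positive charge. The carbonyl oxygen and the hydrazide nitrogen stay on C9 on both sides of the arrow, and neither drawn molecule contains a ring. At the saddle point, three of the four labelled atoms form a ring, and a bond that changes lies outside it.

Gas phase, electronic energies, barriers from the minimum at the reactant end of the path; the geometries come from B3LYP-D3(BJ)/def2-SVP. This step's barrier reads 65.0 kcal/mol at B3LYP/def2-SVP and 65.3 kcal/mol at B3LYP-D3(BJ)/def2-SVP, a move by +0.3 kcal/mol. In its class, 116 steps computed alike, the same change comes to -0.1 kcal/mol in the median and to between -0.6 kcal/mol and +0.3 kcal/mol in eight of ten: this step lies at the upper edge of that span. The class's median move, -0.1 kcal/mol, is small: what counts on a next step of this class computed alike is the allowance: the barrier at B3LYP/def2-SVP with the median added came within 0.5 kcal/mol of the barrier at B3LYP-D3(BJ)/def2-SVP in eight of ten or more of these steps. For this step too the sum came within the allowance: 64.9 kcal/mol, 0.4 kcal/mol from its barrier at B3LYP-D3(BJ)/def2-SVP; without the median added the miss is 0.3 kcal/mol; this step is one of the 116 steps counted.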